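`CCC(=O)/[CH:9]=[CH:1]\[CH2:2][O:5][C:6]#[N:3]>>CCC(=O)[C@H:9]([CH:1]=[CH2:2])[N:3]=[C:6]=[O:5]`

`CC(C)O/[CH:9]=[CH:1]\[CH2:2][O:5][C:6]#[N:3]>>CC(C)O[C@@H:9]([CH:1]=[CH2:2])[N:3]=[C:6]=[O:5]`

Taken from left to right as drawn, the one reaction is a [3,3]-sigmatropic rearrangement of an allylic cyanate or thiocyanate to an isocyanate or isothiocyanate and so is the other.

Shared by both: the six labelled atoms C9, C1, C2, O5, C6 and N3, lined up in that order along one chain on the left-hand side, and the same bond changes among them. Left-hand side, each member: a double bond C9-C1, a methylene C2 on C1, and on C2 the oxygen O5 carrying the cyano group C6-N3, which makes it a cyanate. Right-hand side, each member: an isocyanate on C9, and a terminal vinyl group C1-C2 on that same carbon. New on the right is the N3-C9 bond; gone from the left is the O5-C2 bond. C2-C1 rises to a double bond and C1-C9 drops to a single bond. C6-O5 rises to a double bond, and N3-C6 goes from triple to double. C9 ends up as a stereocentre with one hydrogen. One group differs: the propanoyl member has a propanoyl group, bound through its carbonyl carbon, and the isopropoxy member has an isopropoxy group, bound through its oxygen. On both sides of each reaction that group stands on C9, itself one of the atoms whose bonds change.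

Neither the kind of energy nor the medium changes: each number is an electronic reaction energy in the gas phase; both reaction energies are defined alike: the difference between the reactant and the product, each at its lowest located minimum, with the left-hand side subtracted; reaction energies are ranked with their signs, the more negative being the lower, and not ranked at 1.0 kcal/mol or less apart; reactants and products keep the structures optimised at B3LYP-D3(BJ)/def2-SVP, at whichever level their energy is computed.

The propanoyl member's reaction energy at M06-2X/def2-TZVP amounts to -24.2 kcal/mol, the isopropoxy member's to -21.4 kcal/mol; the difference comes to 2.8 kcal/mol, and the lower value belongs to the propanoyl member.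

Taken at ωB97M-V/def2-TZVP, the reaction energy is -25.9 kcal/mol in the propanoyl member's case and -23.0 kcal/mol in the isopropoxy member's: the propanoyl member is lower in reaction energy by 2.9 kcal/mol.

Run the isopropoxy member's reaction forwards and the propanoyl member's backwards, on paper: the energy of that exchange is the isopropoxy member's reaction energy less the propanoyl member's.

Putting ωB97M-V/def2-TZVP in place of M06-2X/def2-TZVP shifts the propanoyl member's reaction energy by -1.7 kcal/mol and the isopropoxy member's by -1.6 kcal/mol; with its sign, the difference is +2.8 kcal/mol before and +2.9 kcal/mol after the change, 0.1 kcal/mol apart.

For 206 pairs from 148 reactions of the class, this change of level shifts a reaction energy by 1.7 kcal/mol and the difference within a pair by 0.4 kcal/mol, median sizes; in eight pairs out of ten the difference changes by at most 0.7 kcal/mol; a lower member can be named at M06-2X/def2-TZVP in 148 pairs: at ωB97M-V/def2-TZVP the same member is lower in 142, the other in none, and the call is too close in 6; this pair is part of that count.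

On a further pair from this class, the difference at M06-2X/def2-TZVP is kept as the estimate at ωB97M-V/def2-TZVP, with 0.7 kcal/mol either way covering eight cases out of ten; the lower member stays the lower in 142 of 148 pairs that can be ranked; single reaction energies are shifted at least twice as much, 1.7 kcal/mol against 0.4 kcal/mol in the median; the accuracy of either level is not what these counts test.

The rule, applied to this pair, misses by 0.1 kcal/mol, within the 0.7 kcal/mol allowed; at M06-2X/def2-TZVP as at ωB97M-V/def2-TZVP, the lower reaction energy belongs to the propanoyl member.

How often such an estimate holds was counted on some computed cases of the class; for further cases it may hold less often.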